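The step is drawn as `[N-:1]=[N+:3]=[O:6].CC(C)(C)OC(=O)[C:4](C)=[CH2:8]>>CC(C)(C)OC(=O)[C@:4]1(C)[O:6][N:3]=[N:1][CH2:8]1`, with C4 bearing a methyl group and the carbonyl carbon of a tert-butyl ester, and C8 bearing two hydrogens. The step drawn here, read from left to right, is a 1,3-dipolar cycloaddition of nitrous oxide to an alkene. Nitrous oxide, `[N-:1]=[N+:3]=[O:6]`, is a chain of three atoms: N1 at one end carries the formal negative charge, N3 in the centre carries the formal positive charge, and O6 at the other end is doubly bonded to N3. The alkene `[CH2:8]=[C:4](C)C(=O)OC(C)(C)C` has its double bond between C4 and C8, with C8 as the methylene end. The product `CC(C)(C)OC(=O)[C@@:4]1(C)[CH2:8][N:1]=[N:3][O:6]1` is a neutral five-membered ring, running from C4 through O6, N3, N1 and C8 back to C4. Two bonds are new on the product side: O6-C4 joins the oxygen end of the chain to the ester-bearing carbon, and N1-C8 joins the nitrogen end to the methylene carbon. C4-C8 drops to a single bond, and O6-N3 drops to a single bond. No pair of atoms bonded on the reactant side is parted on the product side. The formal charges on N1 and N3 are absent from the product, whose one ring double bond joins the two nitrogens. C4 carries four different substituents in the product, and the drawing shows a single configuration at this stereocentre. All energies are electronic energies in the gas phase; one set of geometries, optimised at B3LYP-D3(BJ)/def2-SVP, serves both levels; a reaction energy is the difference between the separate, relaxed molecules of the two sides. The reaction energy of this step is -5.6 kcal/mol at B3LYP-D3(BJ)/def2-SVP, -10.5 kcal/mol at ωB97M-V/def2-TZVP; that is a shift of -4.9 kcal/mol. For this class (284 counted steps), the shift has a median of -4.8 kcal/mol, eight of ten from -6.0 kcal/mol to -3.9 kcal/mol; this step, one of those counted, lies inside that span. On a further step of the class, the reaction energy at ωB97M-V/def2-TZVP is estimated as the one at B3LYP-D3(BJ)/def2-SVP less 4.8 kcal/mol; 1.2 kcal/mol is the margin, as far as that span reaches from the median; the margin tells how well the one level can stand in for the other in this class, not how accurate either is. Worked on this step, -5.6 kcal/mol less 4.8 kcal/mol makes -10.4 kcal/mol, against -10.5 kcal/mol at ωB97M-V/def2-TZVP, a gap of 0.1 kcal/mol, inside the margin; the rule aside, 4.9 kcal/mol separates the value at B3LYP-D3(BJ)/def2-SVP from the value at ωB97M-V/def2-TZVP.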